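`c1coc(/[CH:4]=[CH:5]/[CH:9]=[CH:8]/CCC[CH:2]=[CH2:7])n1`

The oxazole ring sits on C4, one end of a conjugated chain of four carbons: C4, C5, C9 and C8. C5 and C9 carry only hydrogen. C8, the other end of the chain, carries a tether of three methylene groups. The tether ends at C2, which is joined by a double bond to the methylene end C7. The reaction as drawn is `c1coc(/[CH:4]=[CH:5]/[CH:9]=[CH:8]/CCC[CH:2]=[CH2:7])n1>>c1coc([C@H:4]2[CH2:7][C@@H:2]3CCC[C@H:8]3[CH:9]=[CH:5]2)n1`. As drawn, from left to right, this step is an intramolecular Diels-Alder reaction. Two bonds form, C8-C2 and C4-C7. C9-C5 rises to a double bond, while C8-C9, C5-C4 and C2-C7 each drop to a single bond. The drawn product has a five-membered ring fused to a six-membered ring, and the oxazole ring stands on the six-membered ring. The transition state on this path has a trans ring fusion.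

The forecaster judged both partners to be essentially unactivated. It expected a barrier ordinary for a thermal reaction of such partners. The forecaster reasoned that the tether would pull C2 and C8 together. It reasoned that the oxazole ring on C4 would stabilize partial radical character there and let C4-C7 lag. C8-C2 should then change before C4-C7. The forecaster argued that two pi bonds would turn into two sigma bonds with little charge transfer, and that the transition state should sit midway between the two ends. It expected no intermediate, and it pictured a single pass through one transition state.

Here the level is B3LYP-D3(BJ)/def2-SVP in the gas phase, energies are told in electronic energy and a barrier is measured from the minimum at the reactant end of the path, save where something else is named. The bond orders are of Wiberg's kind, in the IAO basis and the charges are IAO charges. Where does the transition state lie? 48% of the stretch of the path in which the bonds change lies before the transition state. The atoms to look at are C8 and C2, then C4 and C7: the point at 48% of the stretch of the path in which the bonds change has an electronic energy at B3LYP-D3(BJ)/def2-SVP in the gas phase of 20.2 kcal/mol above the minimum at the reactant end of the path, with 2.14 Å for C8-C2 (bond order 0.40), 2.28 Å for C4-C7 (0.36). For the transition state, the calculation gives a barrier of 23.7 kcal/mol at ωB97M-V/def2-TZVP//B3LYP-D3(BJ)/def2-SVP in the gas phase, in electronic energy, above the minimum at the reactant end of the path, beside a barrier of 20.2 kcal/mol at B3LYP-D3(BJ)/def2-SVP in the gas phase, in electronic energy, above the minimum at the reactant end of the path. The blind forecast of 23.0 kcal/mol for the barrier in electronic energy above the minimum at the reactant end of the path at B3LYP-D3(BJ)/def2-SVP in the gas phase turned out 2.8 kcal/mol too high. How far have the bond changes come there? The blind forecast that the transition state would be central does not hold: judged by how far the bond changes have come at the transition state, 39% on average (under 40% early, over 60% late), the transition state is early; the per cent of the stretch says where it lies on the way, which is another measure. And do C8-C2 and C4-C7 change together or one after the other? C8-C2 has made half of its change by 53% of the stretch of the path in which the bonds change; C4-C7 has made half of its change by 56% of that stretch. The blind forecast that C8-C2 would change before C4-C7 along the path stays open: the calculation does not settle it. The forecast that the path would run in one stage holds: the path runs in one stage.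

The same two bonds, C8-C2 and C4-C7, are the ones to follow on the far side of the transition state: the point at 100% of the stretch of the path in which the bonds change has an electronic energy at B3LYP-D3(BJ)/def2-SVP in the gas phase of 16.0 kcal/mol below the minimum at the reactant end of the path, with 1.59 Å for C8-C2 (bond order 0.94), 1.71 Å for C4-C7 (0.91). At 100% of that stretch the path is not yet at its end: the energy there lies 12.5 kcal/mol above the minimum at the product end of the path. The calculation assigns the step a -28.5 kcal/mol reaction energy at B3LYP-D3(BJ)/def2-SVP in the gas phase, in electronic energy, between the minima at the two ends of the path.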